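What can be read off the drawing before any number is asked for? The reactant `C/[CH:2]=[CH:5]\[CH2:4][O:6]/[CH:9]=[CH:8]/C1CCC1` is an ether. On one side of O6 stands the methylene carbon C4, joined to C5, which is double-bonded to C2, and C2 bears a methyl group. On the other side of O6 stands C9, double-bonded to C8, and C8 bears a cyclobutyl ring of four carbon atoms. In the product `C[C@H:2]([CH:5]=[CH2:4])[C@@H:8](C1CCC1)[CH:9]=[O:6]` the oxygen belongs to an aldehyde group. The bond C8-C2 forms and the bond O6-C4 breaks. C9-O6 rises to a double bond and C4-C5 rises to a double bond. C8-C9 drops to a single bond and C5-C2 drops to a single bond. At the transition state the reacting atoms form a ring of six atoms, in a chair shape.

What would one say from the structures alone? The forecaster reasoned that both ends of the new carbon-carbon bond carry an alkyl group, so that its making should hang back somewhat. It thought that the growing carbonyl group would help the carbon-oxygen bond to come apart, so the cleavage was expected to run in front of the bond making. The forecaster pictured all of this as a single continuous event with no intermediate. It judged that the transition state should sit in the middle of the path. For the barrier, the forecaster argued that one of the two alkyl groups would have to take a pseudoaxial place in the chair and that this would add to the cost, while it thought that the alkyl groups would also stabilise the transition state electronically.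

Before any of this can be tested, two conventions have to be known. For the energies, the level is B3LYP-D3(BJ)/def2-SVP in the gas phase and the energies are given in electronic energy, unless something else is named; a barrier is counted from the minimum at the reactant end of the path. For the bonds, the bond orders are of Wiberg's kind, in the IAO basis.

Where do the two ends of the new bond stand at the start of the stretch, and is the ether bond still whole there? In the calculation, at 3% of the stretch of the path in which the bonds change the electronic energy at B3LYP-D3(BJ)/def2-SVP in the gas phase is 12.0 kcal/mol above the minimum at the reactant end of the path, with C8-C2 at 2.70 Å (bond order 0.04), O6-C4 at 1.50 Å (0.86).

The next thing to know is where the top lies. The optimised saddle point answers that the transition state comes at 38% of the stretch of the path in which the bonds change. On its place among the bond changes: the blind forecast that the transition state would be central holds: judged by how far the bond changes have come, the transition state is central.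

How high is that top? The path's own summit amounts to a 24.8 kcal/mol barrier in electronic energy above the minimum at the reactant end of the path at B3LYP-D3(BJ)/def2-SVP in the gas phase. A single-point energy on the same geometry yields a 30.3 kcal/mol barrier in electronic energy above the minimum at the reactant end of the path at ωB97M-V/def2-TZVP//B3LYP-D3(BJ)/def2-SVP in the gas phase. As to the height, the blind forecast of 29.0 kcal/mol for the barrier in electronic energy above the minimum at the reactant end of the path at B3LYP-D3(BJ)/def2-SVP in the gas phase came out 4.2 kcal/mol too high.

Which of the two bonds moves ahead of the other? O6-C4 reaches half of its change at 34% of the stretch of the path in which the bonds change, and C8-C2 reaches half of its change at 56% of that stretch. Turning to the sequence: the blind forecast that O6-C4 would change before C8-C2 along the path holds: along the path O6-C4 changes before C8-C2.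

Is there any halt on the way? The forecast that the path would run in one stage holds: the path has a single stage.

What remains to be looked at is the product end, where the new carbon-carbon bond and the parted ether atoms can be inspected: at 100% of the stretch of the path in which the bonds change the electronic energy at B3LYP-D3(BJ)/def2-SVP in the gas phase is 3.0 kcal/mol below the minimum at the reactant end of the path, with C8-C2 at 1.66 Å (bond order 0.89), O6-C4 at 2.53 Å (0.03).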